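The question is how high the barrier of this step stands, how long the two changing bonds are at the transition state, and what that transition state looks like.

The forecaster could see the structures, the bonds that change, the level, the medium and what was asked; it could see no number of the calculation. The step as drawn is `CC(C)[C:8](=O)[O:2]/[CH:9]=[CH:4]\[CH:6]=[N:3]\C>>CC(C)[C:8](=O)[N:3](C)/[CH:6]=[CH:4]\[CH:9]=[O:2]`. The step drawn here, read from left to right, is a 1,5-shift of an acyl group from oxygen to nitrogen.

In the reactant, the carbonyl carbon C8 bears an isopropyl group and is bonded to O2. O2 is bonded to C9, and a chain runs on through C4 and C6 to N3, which carries a methyl group. The drawing places double bonds at C4-C9 and N3-C6. In the product, C8 is bonded to N3 as a tertiary amide, and C9 has become an aldehyde carbon. N3-C8 forms and O2-C8 breaks. Along the chain, C9-O2 rises to a double bond and C6-C4 rises to a double bond, whereas N3-C6 drops to a single bond and C4-C9 drops to a single bond.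

The forecaster pictured the lone pair on N3 attacking C8 as O2 left. It reasoned that the shift would be a single passage over a tetrahedral-like C8. The forecaster thought that a neutral imine nitrogen would be only a moderate nucleophile and that the enol oxygen would be only a moderate leaving group. It judged that these two points would set the height of the barrier. The forecaster expected a downhill step that should pull the transition state toward the reactant. It also reasoned that acyl transfer through a shared carbon would give two partial bonds of comparable length. The forecaster expected N3-C8 to be the longer of the two, and both should be stretched past a normal single bond. It concluded that the transition state would be central.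

Now the calculation. For the energies, the level is ωB97M-V/def2-TZVP//B3LYP-D3(BJ)/def2-SVP in the gas phase and the energies are given in free energy (low modes after Grimme, 1 atm), unless something else is named; a barrier is counted from the reactant at its lowest located minimum. The step as a whole comes with a -2.2 kcal/mol reaction energy in free energy (low modes after Grimme, 1 atm) between the separate, relaxed molecules of the two sides at ωB97M-V/def2-TZVP//B3LYP-D3(BJ)/def2-SVP in the gas phase. The climb comes out as a barrier of 16.1 kcal/mol in free energy (low modes after Grimme, 1 atm) above the reactant at its lowest located minimum at ωB97M-V/def2-TZVP//B3LYP-D3(BJ)/def2-SVP in the gas phase. The blind forecast of 26.0 kcal/mol for the barrier in free energy (low modes after Grimme, 1 atm) above the reactant at its lowest located minimum at ωB97M-V/def2-TZVP//B3LYP-D3(BJ)/def2-SVP in the gas phase was 9.9 kcal/mol too high.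

The forming bond is the next thing to settle. The optimised saddle point has N3-C8 measuring 1.88 Å at the transition state. The forecast of 1.90 Å for N3-C8 was 0.02 Å too long, which counts as a hit. The finished bond stands with N3-C8 measuring 1.42 Å at the product end of the path.

The breaking bond begins with O2-C8 measuring 1.39 Å at the reactant end of the path and arrives at O2-C8 measuring 1.56 Å at the transition state. The forecast of 1.75 Å for O2-C8 was 0.19 Å too long.

What remains is the look of the transition state. Charges are IAO charges and bond orders are Wiberg bond orders in the IAO basis, at B3LYP-D3(BJ)/def2-SVP. The computed structure carries an N3-C8 bond order of 0.44 at the transition state and an O2-C8 bond order of 0.67. In the chain it has a C6-C4 bond order of 1.23 and a C4-C9 bond order of 1.55. The two bonds to the heteroatoms of the chain show a C9-O2 bond order of 1.26 and an N3-C6 bond order of 1.66.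

The charges go with these bond orders. The calculation has N3 with a charge of -0.27 e at the reactant end of the path and N3 with a charge of -0.18 e at the transition state. The leaving atom appears as O2 with a charge of -0.32 e at the reactant end of the path and O2 with a charge of -0.35 e at the transition state. The carbonyl carbon appears as C8 with a charge of 0.53 e at the reactant end of the path and C8 with a charge of 0.50 e at the transition state.

On the path itself, N3-C8 stands at 41% of its change in bond order, and O2-C8 stands at 31% of its change in bond order. The two forming and breaking bonds have made 36% of their change in bond order on average. The blind forecast that the transition state would be central does not hold: the transition state is early.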